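The bonds to be made and broken in this case are read from the labelled equation `CC(=O)[CH:1]=[N+:3]=[N-:7].C/[CH:9]=[CH:4]/C>>CC(=O)[C@H:1]1[N:3]=[N:7][C@@H:4](C)[C@@H:9]1C`. Two bonds form, C1-C9 and N7-C4, and no bond breaks outright. C1-N3, drawn as a double bond in the diazo ketone, drops to a single bond, and C9-C4, the double bond of the alkene, drops to a single bond as well. N3-N7 is drawn as a double bond on both sides of the equation, so the drawn structures alone show no change there.

The diazo ketone contributes a chain of three atoms: C1, N3 and N7. C1 carries one hydrogen and the acetyl group, N3 bears the formal positive charge, and N7, the terminal atom, bears the formal negative charge. The alkene contributes two atoms, C9 and C4, each with one hydrogen and one methyl group, and its double bond is drawn trans. Joining the two ends of the chain to these two carbons closes a ring. The drawn product contains a ring of five atoms, running C1, N3, N7, C4, C9 and back to C1. Both nitrogens stay in that ring, uncharged as drawn, and every atom of the two reactants is present in the product. C1, C4 and C9 are drawn as stereocentres, with the acetyl group on C1 and a methyl group on each of C4 and C9. At the saddle point the reacting atoms form a ring of five atoms, and the carbonyl of the acetyl group is s-trans to the C1-N3 bond. How high is this saddle point?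

No structure was relaxed in a solvent: each number there rests on single points at the gas-phase geometries and is set against the gas phase; energies are electronic, at B3LYP-D3(BJ)/def2-SVP, the barrier counted from the complex of the two partners; 0.5 kcal/mol or less counts as about the same. For this ring closure the calculation gives a barrier of 22.9 kcal/mol in the gas phase. For acetonitrile, the conductor-like model raises the barrier by 0.4 kcal/mol; SMD leaves it unchanged to the tenth of a kcal/mol: both count as about the same as in the gas phase. For toluene, the conductor-like model raises the barrier by 0.2 kcal/mol; SMD leaves it unchanged to the tenth of a kcal/mol: both count as about the same as in the gas phase. Acetonitrile and toluene leave the barrier about where the other does, 0.2 kcal/mol apart, both in the conductor-like model. The acetyl group on C1 stands outside the ring of the drawn product. By charge is meant the IAO charge. The labelled atoms are C1, N3 and N7 of the diazo ketone and C9 and C4 of the alkene, and at them C1-C9 and N7-C4 form, and C1-N3 and C9-C4 each drop to a single bond. At the transition state the labelled atoms bear 0.28 e less charge, signs aside, than at the reactant end of the path. In every 100 steps computed alike whose labelled atoms bear over 0.10 e less charge, signs aside, at the transition state, acetonitrile in the conductor-like model lowers the barrier in 31, raises it in 31 and leaves it about the same in 38: this step belongs to the 38 with about the same barrier; in SMD acetonitrile leaves this step's barrier about the same.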